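In `C/[N:8]=[N+:3](\C)[N-:7]C(=O)C(F)(F)F` the chain of three nitrogens ends in N8, which carries a methyl group, and in N7, which carries a trifluoroacetyl group and the formal negative charge. The central N3 bears another methyl group and the formal positive charge. In `N#C[C:5](C#N)=[CH2:6]` the carbon C5 carries two cyano groups, and its double-bond partner C6 is a bare methylene end. N8 and N7 can each bond to either alkene carbon, so two pairings exist, and each closes a ring of five atoms. Path 2 forms N8-C5 and N7-C6, as `C/[N:8]=[N+:3](\C)[N-:7]C(=O)C(F)(F)F.N#C[C:5](C#N)=[CH2:6]>>C[N:8]1[N:3](C)[N:7](C(=O)C(F)(F)F)[CH2:6][C:5]1(C#N)C#N`, and leads to `C[N:3]1[N:7](C(=O)C(F)(F)F)[CH2:6][C:5](C#N)(C#N)[N:8]1C`, where the trifluoroacetyl nitrogen is bonded to the methylene carbon. Path 1 forms N8-C6 and N7-C5, as `C/[N:8]=[N+:3](\C)[N-:7]C(=O)C(F)(F)F.N#C[C:5](C#N)=[CH2:6]>>C[N:8]1[N:3](C)[N:7](C(=O)C(F)(F)F)[C:5](C#N)(C#N)[CH2:6]1`, and leads to `C[N:8]1[CH2:6][C:5](C#N)(C#N)[N:7](C(=O)C(F)(F)F)[N:3]1C`, where the trifluoroacetyl nitrogen is bonded to the carbon with the two cyano groups. On either path N8-N3 drops to a single bond and C5-C6 drops to a single bond.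

The forecaster reasoned that the two cyano groups would pull the largest lobe of the alkene's acceptor orbital onto C6 and that negative charge would settle on C5. The nucleophilic end of the nitrogen chain should therefore attack C6. The forecaster argued that the trifluoroacetyl group would drain the lone pair of N7 into the carbonyl and leave N7 a poor nucleophile. Attack on C6 should then come from N8 with its single methyl group. The forecaster reasoned that attack by N8 would leave positive charge on a nitrogen with a methyl group and away from the trifluoroacetyl group. Path 2 would instead make the deactivated N7 attack C6, and that should raise its barrier. The forecaster expected that path 1 would have the lower barrier and that path 2 would lie above it by a definite gap.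

What follows is electronic energy at ωB97M-V/def2-TZVP on geometries from B3LYP-D3(BJ)/def2-SVP in the gas phase wherever nothing else is named, with each barrier counted from the separated molecules. The blind forecast that path 1 would have the lower barrier does not hold: the barrier in electronic energy above the separated molecules at ωB97M-V/def2-TZVP//B3LYP-D3(BJ)/def2-SVP in the gas phase on path 1, 9.9 kcal/mol, is higher than that on path 2, 0.4 kcal/mol. On the margin between the paths, the blind forecast of 3.0 kcal/mol for the gap by which path 1 would lie below the other, both barriers taken in electronic energy above the separated molecules at ωB97M-V/def2-TZVP//B3LYP-D3(BJ)/def2-SVP in the gas phase, came out 12.5 kcal/mol too large.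

The geometries of the two saddle points come next. By bond order is meant the Wiberg bond order in the IAO basis, by charge the IAO charge, at B3LYP-D3(BJ)/def2-SVP. At each transition state the reacting atoms form a ring of five atoms. The optimised structure has N8-C5 at 2.61 Å and N7-C6 at 1.90 Å at the transition state of path 2. At the transition state of path 2, N7-C6 is further along than N8-C5. Turning to the other pairing, the calculation has N8-C6 at 1.84 Å and N7-C5 at 2.54 Å at the transition state of path 1. N8-C6 is further along than N7-C5 at the transition state of path 1. The transition state is early in both paths.

Between these two saddle points, the barrier in electronic energy above the separated molecules at ωB97M-V/def2-TZVP//B3LYP-D3(BJ)/def2-SVP in the gas phase of path 1 lies 9.5 kcal/mol above that of path 2. Path 2 is favoured over path 1, of the paths computed.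

The charges on the reacting atoms set the two structures side by side. At the methyl-bearing terminus, the charge on N8 at the transition state of path 2, -0.14 e, and that at the transition state of path 1, -0.12 e, are about the same. At the terminus with the trifluoroacetyl group, the charge on N7 at the transition state of path 1, -0.25 e, is more negative than that at the transition state of path 2, -0.22 e. The alkene carbons appear with C5 with a charge of -0.15 e at the transition state of path 2 and C6 with a charge of -0.16 e. In the other pairing they appear with C5 with a charge of -0.11 e at the transition state of path 1 and C6 with a charge of -0.16 e.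

Beyond the saddle points lie the two ring products, and the reaction energy in electronic energy between the separate, relaxed molecules of the two sides at ωB97M-V/def2-TZVP//B3LYP-D3(BJ)/def2-SVP in the gas phase on path 2, -36.8 kcal/mol, and that on path 1, -37.5 kcal/mol, are about the same. The barrier in electronic energy above the separated molecules at B3LYP-D3(BJ)/def2-SVP in the gas phase on path 2, -7.0 kcal/mol, is lower than that on path 1, -0.1 kcal/mol.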